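The groups around the reacting atoms can be read straight off the drawing: `C=[C:5]1[O:9][C:8](=O)[C@:2]1(C)C(=O)C(F)(F)F>>C=[C:5]=[C:2](C)C(=O)C(F)(F)F.O=[C:8]=[O:9]`. As drawn, from left to right, this step is a loss of carbon dioxide from a 4-alkylidene beta-lactone to an allene. The reactant is built on a four-membered ring of three carbons and one oxygen. C2 is a stereocentre as drawn: it bears a methyl group and a ketone carbonyl whose other side is a trifluoromethyl group, and it is bonded to both C5 and C8. C5 carries a methylene end through a double bond outside the ring and is tied to O9. C8 is the lactone carbonyl carbon, with its own doubly bonded oxygen, and it is also tied to O9. The product side holds two separate molecules. One is the allene, in which C5 is the central carbon, with one double bond to the methylene end and one to C2, and C2 bears the methyl group and the ketone carbonyl. The other is carbon dioxide, made up of C8, O9 and the lactone's carbonyl oxygen. Two bonds break: C2-C8 and O9-C5. C2-C5, a single bond in the ring, rises to a double bond. C8-O9, also a single bond in the ring, rises to a double bond. Both levels are run on one set of geometries, from B3LYP-D3(BJ)/def2-SVP; a reaction energy is the difference between the separate, relaxed molecules of the two sides; the energies are electronic, in the gas phase. This step's reaction energy reads -9.3 kcal/mol at M06-2X/def2-TZVP and -6.7 kcal/mol at ωB97M-V/def2-TZVP, a shift of +2.6 kcal/mol. Over 60 counted steps of this class, the median shift is +1.5 kcal/mol and eight of ten fall between +1.3 kcal/mol and +2.1 kcal/mol; this step is among those counted and lies over that span. Given a further step of the class, its reaction energy at M06-2X/def2-TZVP plus 1.5 kcal/mol stands for the one at ωB97M-V/def2-TZVP, usually to within 0.6 kcal/mol (how far that span reaches from its median); the margin tells how well the one level can stand in for the other in this class, not how accurate either is. Applied to this step, the rule turns -9.3 kcal/mol into -7.8 kcal/mol (plus 1.5 kcal/mol); the value computed at ωB97M-V/def2-TZVP is -6.7 kcal/mol, 1.1 kcal/mol away, outside the margin.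

How often such an estimate holds was counted on some computed cases of the class; for further cases it may hold less often.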